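In `O=C(OC)[C@@H](C)CCC[C@]1(CCc2c(O1)c(C)c([c:8]([O-:3])c2C)C)C.C[CH2:5][Br:2]>>O(C)C([C@H](CCC[C@@]1(Oc2c(c([c:8](c(c2C)C)[O:3][CH2:5]C)C)CC1)C)C)=O.[Br-:2]`, the negative charge of the substrate sits on O3, and O3 is bonded to the ring carbon C8. Both ring carbons next to C8 carry a methyl group. The aromatic ring is fused to a six-membered ring that holds one oxygen atom. That oxygen sits on the ring carbon opposite C8. The ester group stands at the end of a side chain on the fused ring, several bonds away from O3. In the bromoethane, C5 bears Br2, a methyl group and two hydrogen atoms. In kind, the step is an SN2 attack on an alkyl halide by an aryloxide. One bond forms, O3-C5, and one breaks, C5-Br2, and Br2 leaves as bromide. In the product, O3 is bonded to both C8 and C5. The ester group and the ring oxygen stand outside the bonds that change as drawn, and each carbon skeleton stays intact apart from the new link through O3.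

What are the lengths of the two reacting bonds at the transition state, and what angle do O3, C5 and Br2 make there? The saddle point shows 2.10 Å for O3-C5 and 2.43 Å for C5-Br2 in the transition structure, with O3-C5-Br2 at 162° at the saddle. Beside these stand C5-Br2 measuring 1.98 Å at the path's reactant end and O3-C5 measuring 1.44 Å at the product end. In what comes next, GFN2-xTB supplied the Wiberg bond orders and the charges. How much bonding does each contact carry at the saddle point? The computed structure has O3-C5 with a bond order of 0.30 at the transition state and C5-Br2 with a bond order of 0.50. O3 is bonded to C8 on both sides of the drawing, so the next question concerns that bond: what is its bond order at the saddle point? The calculation puts C8-O3 with a bond order of 1.29. Which partner gives electrons, and which receives them? The substrate has given up charge at the transition state, and the bromoethane has taken up charge at the saddle point.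

How high is the barrier to this arrangement? A neural network potential named OrbMol v2 produced both energies and geometries. Here gas-phase free energy (1 atm, 298 K, low modes treated after Grimme) is meant, counted from the complex of both partners, except where stated. For this step the calculation returns a barrier of 13.1 kcal/mol. The path began from one starting conformer. The potential approximates ωB97M-V in def2-TZVPD.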